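`[H]/[C-:6]=[N+:3](\N)C(=C)C.[CH4:2]`

Two bonds have to be made and one broken in this step: C6-H2 forms, C6-C2 forms, and C2-H2 breaks. The carbon C6 of `[H]/[C-:6]=[N+:3](\N)C(=C)C` carries a formal negative charge and is drawn with a double bond to the positively charged N3, which also bears an amino group and an isopropenyl group. The other reactant is methane, `[CH4:2]`. In the product `C=C(C)[N:3](N)[CH2:6][CH3:2]` both the methyl carbon C2 and the former H2 are attached to C6, so the carbon-hydrogen bond of methane has been opened and C6 placed between its two atoms. In the same step C6-N3 drops to a single bond, and the formal charges are gone. At the saddle point the reacting atoms C6, C2 and H2 form a ring of three atoms.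

The structures of the saddle point and of the minima on both sides were optimised at B3LYP-D3(BJ)/def2-SVP in the gas phase; every other level enters as a single point on those structures. How high is the climb, and how does the number move when the level is changed? One convention applies throughout: unless something else is named, an energy here is an electronic energy at B3LYP-D3(BJ)/def2-SVP in the gas phase, and a barrier is counted from the separated molecules.

The shifts come first, taken one level after another. The calculation gives that going from B3LYP-D3(BJ)/def2-SVP to B3LYP/def2-SVP//B3LYP-D3(BJ)/def2-SVP, in electronic energy in the gas phase, raises the barrier, counted from the separated molecules, by 3.7 kcal/mol. For the next level, going from B3LYP-D3(BJ)/def2-SVP to M06-2X/def2-TZVP//B3LYP-D3(BJ)/def2-SVP, in electronic energy in the gas phase, raises the barrier, counted from the separated molecules, by 7.3 kcal/mol. For the remaining one, going from B3LYP-D3(BJ)/def2-SVP to ωB97M-V/def2-TZVP//B3LYP-D3(BJ)/def2-SVP, in electronic energy in the gas phase, raises the barrier, counted from the separated molecules, by 8.3 kcal/mol.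

What is shown concerns these four levels and this one saddle point only. As for the barriers themselves, the calculations give that, keeping the structures of the saddle point and of the minima on both sides as B3LYP-D3(BJ)/def2-SVP gave them, the barrier in electronic energy above the separated molecules in the gas phase is 19.9 kcal/mol at B3LYP-D3(BJ)/def2-SVP, 23.6 kcal/mol at B3LYP/def2-SVP, 27.2 kcal/mol at M06-2X/def2-TZVP and 28.2 kcal/mol at ωB97M-V/def2-TZVP.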